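The step as drawn is `[H]/N=[CH:8]\[CH:6](O)[CH2:7][O:3]C>>O[CH:6]=[CH2:7].[H]/N=[CH:8]\[O:3]C`. A class here gathers steps in which the same bonds change; in this step a carbon-oxygen bond forms, a carbon-carbon bond breaks, a carbon-oxygen bond breaks and a carbon-carbon single bond becomes a double bond; its fellow members are steps that start from one molecule, from two public data sets, recomputed here. Membership goes by the changing bonds and by which of them share an atom, not by what else the molecule bears; the largest member has 10 non-hydrogen atoms.

The reactant is a single open-chain molecule with three carbons in a row: C8, C6 and C7. C8 is an imine carbon: it carries one hydrogen and a double bond to a nitrogen, and that nitrogen carries a hydrogen of its own. C6, the middle carbon of the chain, bears a hydroxyl group and one hydrogen. C7 is a methylene carbon, and it bears O3, the oxygen of a methoxy group. The four reacting atoms are consecutive in the drawing: C8 is bonded to C6, C6 to C7, and C7 to O3. Two bonds break and one forms: C6-C8 breaks, C7-O3 breaks and C8-O3 forms, while C6-C7 rises to a double bond. At the saddle point these reacting atoms form a ring of four atoms. Two molecules result. One is an enol, with C6 bearing the hydroxyl group and one hydrogen, and C7 bearing two hydrogens. In the other, C8 bears the doubly bonded nitrogen, one hydrogen and the methoxy group, attached through O3.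

The geometries come from B3LYP-D3(BJ)/def2-SVP; the barriers, electronic energies in the gas phase, count from the minimum at the reactant end of the path. -1.7 kcal/mol: by so much this step's barrier moves from M06-2X/def2-TZVP, 79.8 kcal/mol, to ωB97M-V/def2-TZVP, 78.1 kcal/mol. Over 343 steps of the class, computed alike, that change has a median of -2.2 kcal/mol; its middle eight tenths run from -3.1 kcal/mol to -0.5 kcal/mol: this step lies inside that span. What carries over to a next step computed alike is the barrier at M06-2X/def2-TZVP plus the class's median, with an allowance of 1.7 kcal/mol, as an estimate of the barrier at ωB97M-V/def2-TZVP: eight of ten or more of the counted steps lay inside. 1.7 kcal/mol is this step's miss with nothing added, 0.5 kcal/mol its miss with the median added (79.8 kcal/mol gives 77.6 kcal/mol, against 78.1 kcal/mol at ωB97M-V/def2-TZVP); the second is within the allowance. The 343 steps counted include this step.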